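In `COC(OC)[C:4]1=[C:6](C(F)(F)F)[O:1][C:9](=[O:7])[C:8]1=[O:3]>>COC(OC)[C:4]([C:6](C(F)(F)F)=[O:1])=[C:8]=[O:3].[C-:9]#[O+:7]`, two bonds have to break, O1-C9 and C9-C8, and no new bond forms. The reactant is a five-membered ring of O1, C9, C8, C4 and C6. C9 bears O7 and C8 bears O3 as carbonyl groups, C6 carries the trifluoromethyl group and C4 the dimethoxymethyl group. Cutting both bonds takes C9 out of the ring with O7 still attached, and this pair leaves as carbon monoxide while the rest of the ring opens to a chain. The other bonds change their order. C9-O7 rises to a triple bond, O1-C6 rises to a double bond, C8-C4 rises to a double bond, and C4-C6 drops to a single bond. C6 ends as the ketone carbon that holds O1, and C4, C8 and O3 make up the ketene unit. The step drawn here, read from left to right, is a loss of carbon monoxide from a furan-2,3-dione to an alpha-oxoketene.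

The saddle point of this step and the minima on both sides were optimised at B3LYP-D3(BJ)/def2-SVP in the gas phase, and every other level named below is a single point on those structures. How high is the barrier? How far does the number differ from level to level on the same structures? Barriers are counted from the reactant at its lowest located minimum; unless something else is named they are given in electronic energy, in the gas phase, at B3LYP-D3(BJ)/def2-SVP.

Leaving out the dispersion term and exchanging the basis set, set against B3LYP-D3(BJ)/def2-SVP, B3LYP/6-31G(d)//B3LYP-D3(BJ)/def2-SVP moves the barrier, counted from the reactant at its lowest located minimum, by 0.8 kcal/mol, which counts as about the same, both in electronic energy in the gas phase. With the dispersion term back on that basis set, set against B3LYP-D3(BJ)/def2-SVP, B3LYP-D3(BJ)/6-31G(d)//B3LYP-D3(BJ)/def2-SVP lowers the barrier, counted from the reactant at its lowest located minimum, by 1.6 kcal/mol, both in electronic energy in the gas phase. With a different functional on the same basis set, set against B3LYP-D3(BJ)/def2-SVP, M06-2X/6-31G(d)//B3LYP-D3(BJ)/def2-SVP raises the barrier, counted from the reactant at its lowest located minimum, by 1.7 kcal/mol, both in electronic energy in the gas phase. With yet another functional and another basis set, set against B3LYP-D3(BJ)/def2-SVP, PBE0-D3(BJ)/def2-TZVP//B3LYP-D3(BJ)/def2-SVP raises the barrier, counted from the reactant at its lowest located minimum, by 3.3 kcal/mol, both in electronic energy in the gas phase.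

Now the barriers themselves, in the same order of levels. Keeping the structures of the saddle point and of the minima on both sides as B3LYP-D3(BJ)/def2-SVP gave them, the barrier in electronic energy above the reactant at its lowest located minimum in the gas phase is 25.6 kcal/mol at B3LYP-D3(BJ)/def2-SVP, 24.8 kcal/mol at B3LYP/6-31G(d), 24.0 kcal/mol at B3LYP-D3(BJ)/6-31G(d), 27.4 kcal/mol at M06-2X/6-31G(d) and 29.0 kcal/mol at PBE0-D3(BJ)/def2-TZVP.

What separates the reactant from the two product molecules, each relaxed on its own? The level of the geometries returns a reaction energy of 14.0 kcal/mol in electronic energy between the separate, relaxed molecules of the two sides at B3LYP-D3(BJ)/def2-SVP in the gas phase. Single points on the same minima give a reaction energy of 11.5 kcal/mol in electronic energy between the separate, relaxed molecules of the two sides at B3LYP/6-31G(d)//B3LYP-D3(BJ)/def2-SVP in the gas phase and a reaction energy of 14.1 kcal/mol in electronic energy between the separate, relaxed molecules of the two sides at B3LYP-D3(BJ)/6-31G(d)//B3LYP-D3(BJ)/def2-SVP in the gas phase. The remaining two entries are a reaction energy of 12.1 kcal/mol in electronic energy between the separate, relaxed molecules of the two sides at M06-2X/6-31G(d)//B3LYP-D3(BJ)/def2-SVP in the gas phase and a reaction energy of 17.6 kcal/mol in electronic energy between the separate, relaxed molecules of the two sides at PBE0-D3(BJ)/def2-TZVP//B3LYP-D3(BJ)/def2-SVP in the gas phase. Outside that comparison, for steps of this kind the more reliable ωB97M-V/def2-TZVP puts the reaction energy about 11 kcal/mol lower than PBE0-D3(BJ)/def2-TZVP does, which would make it about +7 kcal/mol for this step.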